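How high is the barrier for this step, and what does its transition state look like?

Begin with what the forecaster could see: the structures, the bonds that change, the level and the medium, and no number from the calculation. Here is the reaction as drawn: `c1c(S(=O)(=O)N(CC)CC)ccc2OC([C@@H:8]([O:2][C:4](=[O:5])C)[C@H:7](n3c(=O)c4c(ccc(Cl)c4)o3)c21)(C)C>>c1c(cc2[C:7](n3oc4c(c3=O)cc(cc4)Cl)=[CH:8]C(C)(C)Oc2c1)S(=O)(=O)N(CC)CC.[O:2]=[C:4](C)[OH:5]`.

The reaction is a loss of acetic acid from an acetate.

Read the drawing slowly. The reactant is built on a six-membered ring holding one oxygen and a carbon with two methyl groups. That ring is fused to a benzene ring, which carries the diethylsulfonamide group. In the ring, C7 carries H7 and the ring nitrogen of a chlorinated bicyclic group. Its neighbour C8 carries the acetate through O2. O2 is joined to C4, and C4 is double-bonded to O5. As drawn, C8-O2 and C7-H7 break, and O5-H7 forms. In the product, C7-C8 is a double bond. In the acetic acid, C4 is double-bonded to O2 and singly bonded to O5.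

Now the forecaster's reasoning. The forecaster pictured O5 reaching across to take H7 from C7 while C8-O2 broke. The forecaster reasoned that a transition state of this kind should be polar, with positive charge on C8. It reasoned that a secondary C8 should help. It thought the ring oxygen on the neighbouring carbon should disfavour that charge. The forecaster thought the benzylic H7 next to the ring nitrogen should be unusually activated and should lower the barrier somewhat. The forecaster assumed that simple secondary acetates in the gas phase would be a fair guide to the barrier. It judged that the activated H7 and the deactivated C8 should about balance. It expected C8-O2 to be stretched well toward cleavage at the transition state. It expected H7 to sit between C7 and O5 and somewhat closer to O5.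

Now to the calculation. OrbMol v2 (a neural network potential) produced both geometries and energies. The potential mimics ωB97M-V with def2-TZVPD. Every electronic energy includes a correction from a small network taught on related steps at the potential's target DFT level. For what comes next, values are gas-phase free energy (298 K, 1 atm, Grimme's treatment of low modes), counted from the reactant-side minimum.

The step comes out with a 39.8 kcal/mol barrier. The blind forecast of 40.0 kcal/mol for the barrier lies 0.2 kcal/mol over the calculated value. For the step as a whole there is an energy of reaction of 1.6 kcal/mol between the two end minima, the products lying together as one complex. The barrier rests on one starting conformer.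

Next, the look of the transition state. Wiberg bond orders are those of GFN2-xTB. At the saddle point, C4 carries an O2-C4 bond order of 1.44 at the transition state and a C4-O5 bond order of 1.37. The ring bond between the two reacting carbons shows a C7-C8 bond order of 1.23.

The bond to the acetate comes next, with a C8-O2 bond order of 0.51. The reactant has C8-O2 measuring 1.43 Å at the path's start, and the saddle point has C8-O2 of length 1.79 Å at the saddle point. The guess of 2.12 Å for C8-O2 is 0.33 Å longer than the calculated value.

That leaves H7. The reactant shows C7-H7 measuring 1.09 Å at the reactant end of the path, and the saddle point shows a C7-H7 length of 1.52 Å in the transition state. The saddle point also has a C7-H7 bond order of 0.27 and an O5-H7 bond order of 0.55. The acetic acid has O5-H7 measuring 0.97 Å at the path's end, and the saddle point has O5-H7 measuring 1.13 Å in the transition state. The guess of 1.25 Å for O5-H7 is 0.12 Å longer than the calculated value. Thermal terms stem from the uncorrected potential.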